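`C/[N:4]=[N+:3](\C)[N-:7]C(=O)CC#N.Cl[C:8]#[CH:5]>>C[N:4]1[N:3](C)[N:7](C(=O)CC#N)[CH:5]=[C:8]1Cl`

`C/[N:4]=[N+:3](\C)[N-:7]C(=O)C(F)F.Cl[C:8]#[CH:5]>>C[N:4]1[N:3](C)[N:7](C(=O)C(F)F)[CH:5]=[C:8]1Cl`

Taken from left to right as drawn, the one reaction is a 1,3-dipolar cycloaddition of an azimine to an alkyne and so is the other.

The single change between the two structures is one group on the carbonyl carbon: a cyanomethyl group in the cyanomethyl member, a difluoromethyl group in the difluoromethyl member. On the left-hand side of each reaction stand two molecules. One holds a chain of three nitrogens, N4, N3 and N7, with a positive formal charge on N3, a negative formal charge on N7, and the acyl group on N7. The other is the alkyne, with chlorine on C8 and hydrogen on C5. The right-hand side of each reaction holds one molecule, a five-membered ring of N4, N3, N7, C5 and C8. Two bonds are new in it, N4-C8 and N7-C5. N4-N3, double on the left, drops to a single bond. C8-C5, triple on the left, is a double bond on the right. The formal charges on N3 and N7 are gone. The changed group stands on the carbonyl carbon, and this carbon stands on N7, so on both sides of both reactions one atom lies between the group and N7, an atom whose bonds change.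

Neither the kind of energy nor the level changes: each number is an electronic reaction energy at B3LYP-D3(BJ)/def2-SVP; a reaction energy is, for both members, the difference between the separate, relaxed molecules of the two sides, left-hand side subtracted from right-hand side; the same structures, those optimised in the gas phase, are used in both media; lower means further towards the negative; at 1.0 kcal/mol or less apart, two reaction energies are too close to call. The cyanomethyl member has a reaction energy of -66.9 kcal/mol in the gas phase, the difluoromethyl member one of -69.5 kcal/mol: the difluoromethyl member is lower in reaction energy by 2.6 kcal/mol. The cyanomethyl member's reaction energy in a conductor-like polarizable continuum model of acetonitrile amounts to -62.4 kcal/mol, the difluoromethyl member's to -61.5 kcal/mol; with a difference of 0.9 kcal/mol no lower member is named. The difference, the difluoromethyl member's reaction energy less the cyanomethyl member's, is itself a reaction energy: that of a formal exchange, the difluoromethyl member's reaction run forwards and the cyanomethyl member's run backwards. The cyanomethyl member's reaction energy shifts by +4.5 kcal/mol between the gas phase and the conductor-like model of acetonitrile; the difluoromethyl member's shifts by +8.0 kcal/mol; the difference was -2.6 kcal/mol and becomes +0.9 kcal/mol: a change of 3.5 kcal/mol. Within the class (570 counted pairs from 377 reactions), a pair's difference changes by a median of 1.4 kcal/mol, against 6.7 kcal/mol for a reaction energy alone, both as sizes; in eight pairs out of ten the change is 3.1 kcal/mol or less; for the 447 pairs that can be ranked in the gas phase, the ranking in the conductor-like model of acetonitrile is the same in 399, reversed in 4 and too close to call in 44; that count includes this pair. Looking ahead to the next pair of this class, estimate the difference in the conductor-like model of acetonitrile by the one in the gas phase; eight times out of ten the two lie within 3.1 kcal/mol; of the 447 ranked pairs the ranking survives in 399; for a single reaction energy the median shift is 6.7 kcal/mol, two times the difference's 1.4 kcal/mol or more; the 3.1 kcal/mol reflects how the differences scatter, not how accurate the continuum model is. Held against that rule, this pair's difference changes by 3.5 kcal/mol, outside the rule's 3.1 kcal/mol; in the gas phase the lower reaction energy belongs to the difluoromethyl member; in the conductor-like model of acetonitrile the call is too close.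

How often such an estimate holds was counted on some computed cases of the class; for further cases it may hold less often.

On the same geometries the more reliable ωB97M-V/def2-TZVP gives gas-phase reaction energies of -65.7 kcal/mol for the cyanomethyl member and -66.4 kcal/mol for the difluoromethyl member. By those values the two reaction energies are too close to rank. In acetonitrile, by the same solvent shifts as above, they become -61.2 kcal/mol for the cyanomethyl member and -58.4 kcal/mol for the difluoromethyl member, so there the cyanomethyl member has the lower reaction energy.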